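Before any calculation, the forecaster could see the drawing and could see which bonds change, along with the level and the medium; it could see no energy, no distance and no charge. A synthetic chemist starts from the same place, with the two molecules and the product on the page. The step as drawn is `C=C[C:9]#[N+:6][O-:1].C[C:8]#[C:2]C>>C=C[c:9]1[n:6][o:1][c:2](C)[c:8]1C`. As drawn, from left to right, this step is a 1,3-dipolar cycloaddition of a nitrile oxide to an alkyne. Partner A is `C=C[C:9]#[N+:6][O-:1]`, which bears O1, N6 and C9, and partner B is `C[C:8]#[C:2]C`, which bears C2 and C8.

Reading the drawing takes a moment. O1, N6 and C9 sit in a row in partner A, with the vinyl group on C9. C2 and C8 are the two triple-bonded carbons of partner B, each with a methyl group. Two bonds form, C9-C8 and O1-C2. These close a five-membered ring of O1, N6, C9, C8 and C2, and every atom of both partners ends up in the product.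

The forecaster thought the vinyl group on C9 would conjugate with the carbon-nitrogen triple bond and slightly stabilize partner A. The forecaster reasoned that partner B would need to bend its in-plane pi system to reach the transition geometry. The forecaster concluded that these two effects would fix the height of the barrier counted from the complex of the two partners. For the geometry, the forecaster pictured the carbon end of the dipole as the more directional one. The oxygen end was thought to interact more weakly at long range. The forecaster expected long forming bonds, with O1-C2 the longer of the two. The forecaster concluded that both forming bonds would still be far from their final lengths, and that the transition state would be early.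

Now to the optimised saddle point, beginning with the carbon-carbon contact. The structure has a C9-C8 distance of 2.25 Å at the transition state, and the forecast of 2.20 Å for C9-C8 proved 0.05 Å too short, which counts as a hit. On the oxygen side the calculation has an O1-C2 distance of 2.36 Å, and the forecast of 2.42 Å for O1-C2 proved 0.06 Å too long, which counts as a hit. In the finished ring the same two pairs of atoms stand at a C9-C8 distance of 1.44 Å at the product end of the path and an O1-C2 distance of 1.35 Å.

How much bonding do those distances carry? Bond orders are Wiberg bond orders in the IAO basis and charges are IAO charges, at B3LYP-D3(BJ)/def2-SVP. The saddle point has a C9-C8 bond order of 0.26 at the transition state and an O1-C2 bond order of 0.18. The bonds already present in the partners stand at an N6-O1 bond order of 1.43, a C9-N6 bond order of 2.06 and a C8-C2 bond order of 2.53. Along the path the bonds change in one stage. C9-C8 has covered 22% of the way to its product bond order at the transition state, and O1-C2 has covered 16% of the way to its product bond order. On average the two forming bonds stand at 19% of their change in bond order. As to the look of the saddle point, the blind forecast that the transition state would be early holds: this is an early transition state.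

Next comes the question of how much electron density crosses between the partners. Partner A has taken up 0.04 e of charge at the transition state, and partner B has given up 0.04 e of charge at the transition state. The oxygen end starts with -0.36 e on O1 at the reactant end of the path and arrives at -0.31 e on O1 at the transition state. The orbitals of the separate molecules belong beside this. Partner B has the HOMO of partner B at -6.8 eV at B3LYP-D3(BJ)/def2-SVP, and partner A has the LUMO of partner A at -1.6 eV at B3LYP-D3(BJ)/def2-SVP. The gap from the HOMO of partner A to the LUMO of partner B at B3LYP-D3(BJ)/def2-SVP, 8.3 eV, is larger than the gap from the HOMO of partner B to the LUMO of partner A at B3LYP-D3(BJ)/def2-SVP, 5.2 eV.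

That leaves the energy. For everything that follows, the setting, unless another is named: electronic energy, ωB97X-D/def2-TZVP//B3LYP-D3(BJ)/def2-SVP, the gas phase, with a barrier measured from the complex of the two partners. The price of pulling each partner into its saddle-point shape comes first. The electronic distortion energy of partner B at B3LYP-D3(BJ)/def2-SVP in the gas phase, 8.5 kcal/mol, is smaller than that of partner A, 18.6 kcal/mol. Against that cost stands an electronic interaction energy of -13.2 kcal/mol between the two distorted partners at the transition state at B3LYP-D3(BJ)/def2-SVP in the gas phase. For the whole step the calculation gives a reaction energy of -74.8 kcal/mol between the minima at the two ends of the path, in electronic energy at ωB97X-D/def2-TZVP//B3LYP-D3(BJ)/def2-SVP in the gas phase.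

How high is the climb from the complex to the saddle point? One set of structures, the saddle point and the minima on both sides as optimised at B3LYP-D3(BJ)/def2-SVP, gives a barrier in electronic energy above the complex of the two partners in the gas phase of 19.4 kcal/mol at B3LYP-D3(BJ)/def2-SVP, 25.0 kcal/mol at M06-2X/def2-TZVP, 19.7 kcal/mol at PBE0-D3(BJ)/def2-SVP, 20.5 kcal/mol at PBE0-D3(BJ)/def2-TZVP and 24.2 kcal/mol at ωB97X-D/def2-TZVP. The blind forecast of 14.0 kcal/mol for the barrier in electronic energy above the complex of the two partners at ωB97X-D/def2-TZVP//B3LYP-D3(BJ)/def2-SVP in the gas phase proved 10.2 kcal/mol too low.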